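Let us put the step on the board as drawn: `c1ccc([C:8]#[N+:7][S-:1])cc1.C[C:2]#[C:9]C1OCCO1>>C[c:2]1[c:8](-c2ccccc2)[n:7][s:1][c:9]1C1OCCO1`. We begin with what sits on the reacting atoms. In the molecule on the left, S1 is bonded to N7 and N7 to C8, with a formal negative charge on S1 and a formal positive charge on N7. C8 carries a phenyl ring, and S1 carries no group at all. In the alkyne, C2 carries a methyl group. C9 carries a dioxolane ring, attached through the carbon between its two oxygens. The two alkyne ends therefore carry different groups, and the drawing pairs them in one way: C8-C2 forms, and S1-C9 forms in the same step.

As drawn, from left to right, this step is a 1,3-dipolar cycloaddition of a nitrile sulfide to an alkyne.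

The product as drawn has a new five-membered ring, and the phenyl ring, the methyl group and the dioxolane ring all sit on it as neighbours in that order. Now we come to the questions on the right of the board. How high is the saddle point between these two partners? How far does that number differ from one level to another? And what energy separates the two sides of the drawing?

The saddle point and the minima on both sides are optimised at B3LYP-D3(BJ)/def2-SVP, and every other level is a single point on those geometries. Here the level is B3LYP-D3(BJ)/def2-SVP in the gas phase, energies are told in electronic energy and a barrier is measured from the separated molecules, save where something else is named.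

We take the shifts one level at a time, each counted from the geometry's own level. We open with a new functional and a new basis set: in electronic energy in the gas phase, the change from B3LYP-D3(BJ)/def2-SVP to M06-2X/6-311+G(d,p)//B3LYP-D3(BJ)/def2-SVP raises the barrier, counted from the separated molecules, by 4.6 kcal/mol. We keep that name and write a second basis set beside it: in electronic energy in the gas phase, the change from B3LYP-D3(BJ)/def2-SVP to M06-2X/6-31G(d)//B3LYP-D3(BJ)/def2-SVP raises the barrier, counted from the separated molecules, by 4.3 kcal/mol. Another name comes next on the board: in electronic energy in the gas phase, the change from B3LYP-D3(BJ)/def2-SVP to PBE0-D3(BJ)/def2-SVP//B3LYP-D3(BJ)/def2-SVP moves the barrier, counted from the separated molecules, by 0.5 kcal/mol: the two values count as about the same. The list of shifts closes with one further name: in electronic energy in the gas phase, the change from B3LYP-D3(BJ)/def2-SVP to ωB97X-D/6-311+G(d,p)//B3LYP-D3(BJ)/def2-SVP raises the barrier, counted from the separated molecules, by 6.1 kcal/mol.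

Now we write the barriers themselves beneath the shifts, in the same order of levels. On the geometries optimised at B3LYP-D3(BJ)/def2-SVP, the saddle point's and those of the minima on both sides, the barrier in electronic energy above the separated molecules in the gas phase comes to 7.6 kcal/mol at B3LYP-D3(BJ)/def2-SVP, 12.2 kcal/mol at M06-2X/6-311+G(d,p), 11.9 kcal/mol at M06-2X/6-31G(d), 7.1 kcal/mol at PBE0-D3(BJ)/def2-SVP and 13.7 kcal/mol at ωB97X-D/6-311+G(d,p).

That leaves the question of the two ends of the step, with the new ring closed on the right-hand side.

We start with a reaction energy that comes to -79.2 kcal/mol between the separate, relaxed molecules of the two sides, in electronic energy at B3LYP-D3(BJ)/def2-SVP in the gas phase. Next on the board stands a reaction energy that comes to -78.0 kcal/mol between the separate, relaxed molecules of the two sides, in electronic energy at M06-2X/6-311+G(d,p)//B3LYP-D3(BJ)/def2-SVP in the gas phase. The second basis set brings a reaction energy that comes to -81.8 kcal/mol between the separate, relaxed molecules of the two sides, in electronic energy at M06-2X/6-31G(d)//B3LYP-D3(BJ)/def2-SVP in the gas phase. Then comes a reaction energy that comes to -89.4 kcal/mol between the separate, relaxed molecules of the two sides, in electronic energy at PBE0-D3(BJ)/def2-SVP//B3LYP-D3(BJ)/def2-SVP in the gas phase. The column closes with a reaction energy that comes to -81.0 kcal/mol between the separate, relaxed molecules of the two sides, in electronic energy at ωB97X-D/6-311+G(d,p)//B3LYP-D3(BJ)/def2-SVP in the gas phase.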